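Two bonds have to break and two have to gain order in the reaction `N#Cc1ccc([C@@:8]2(C(F)(F)F)[CH2:9][C:3](=O)[O:2]2)cc1>>N#Cc1ccc([C:8](C(F)(F)F)=[CH2:9])cc1.O=[C:3]=[O:2]`. C9-C3 breaks and C8-O2 breaks, while C9-C8 rises to a double bond and O2-C3 rises to a double bond. All four belong to one ring: the reactant `N#Cc1ccc([C@@:8]2(C(F)(F)F)[CH2:9][C:3](=O)[O:2]2)cc1` is a beta-lactone, a four-membered ring closed by C8, C9, C3 and O2. In that ring C8 stands across from C3, and C9 stands across from O2. C8 carries the trifluoromethyl group, the para-cyanophenyl group, the ring oxygen O2 and the ring carbon C9, and it is the stereocentre of the molecule. C9 is a methylene group, and its two hydrogens stay on it. C3 is the carbonyl carbon, and its carbonyl oxygen stays doubly bonded to it on both sides of the arrow.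

Cutting C9-C3 and C8-O2 divides the ring into two pairs of neighbouring atoms. The pair C8 and C9 leaves as the alkene `[CH2:9]=[C:8](c1ccc(C#N)cc1)C(F)(F)F`, in which C8 keeps both of its outer groups and C9 is a methylene end. C9 is bonded to C8 and C3 in the reactant and to C8 alone in the alkene. The pair C3 and O2, with the carbonyl oxygen, leaves as carbon dioxide `O=[C:3]=[O:2]`. C3 has three neighbours in the reactant, C9 and two oxygens, and two neighbours in carbon dioxide. C8 has three neighbours in the alkene, so the stereocentre is gone. One molecule becomes two, and no hydrogen changes its carbon. The six-membered carbon ring carries the cyano group para to C8, and neither of them holds a bond that changes.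

How high is the saddle point between this ring and the two fragments? No structure was relaxed in a solvent: each number there rests on single points at the gas-phase geometries and is set against the gas phase; energies are electronic, at B3LYP-D3(BJ)/def2-SVP, the barrier counted from the minimum at the reactant end of the path; 0.5 kcal/mol or less counts as about the same. For this fragmentation the calculation finds a barrier of 39.2 kcal/mol in the gas phase. The conductor-like model lowers the barrier by 2.7 kcal/mol in acetonitrile and lowers it by 1.4 kcal/mol in toluene. SMD lowers the barrier by 2.6 kcal/mol in acetonitrile and lowers it by 1.3 kcal/mol in toluene. Which of the two continuum models is used, the conductor-like one or SMD, moves the barrier by no more than 0.5 kcal/mol for either solvent. The charges are IAO charges. The labelled atoms are the ring carbon C8 with its two outer groups, the methylene carbon C9, the carbonyl carbon C3 and the ring oxygen O2, and at them C9-C3 and C8-O2 break while C9-C8 and O2-C3 each rise to a double bond. Signs aside, the labelled atoms bear 0.20 e more charge at the transition state than at the reactant end of the path. In every 100 steps computed alike whose labelled atoms bear over 0.10 e more charge, signs aside, at the transition state, acetonitrile in the conductor-like model lowers the barrier in 62, raises it in 17 and leaves it about the same in 21: this step belongs to the 62 with the lower barrier; in SMD acetonitrile lowers this step's barrier. On the same geometries the more reliable ωB97M-V/def2-TZVP gives this step a gas-phase barrier of 47.3 kcal/mol.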